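`C[C:7]1=[CH:8]C[CH:9]=[CH:4]1.c1coc(C[CH:2]=[O:1])n1`

One group separates the two dienes: the methyl group on C7 of `C[C:7]1=[CH:8]C[CH:9]=[CH:4]1` gives way to the chloro group on C7 of `Cl[C:7]1=[CH:8]C[CH:9]=[CH:4]1`. The partner in both reactions is the same aldehyde, `c1coc(C[CH:2]=[O:1])n1`, which offers its carbon-oxygen double bond between C2 and O1. For the methyl member the reaction is drawn as `C[C:7]1=[CH:8]C[CH:9]=[CH:4]1.c1coc(C[CH:2]=[O:1])n1>>C[C:7]1=[CH:4][C@@H:9]2C[C@H:8]1[O:1][C@@H:2]2Cc1ncco1`. Two bonds form, C9-C2 and C8-O1, and a new ring of six atoms closes through C9, C2, O1, C8, C7 and C4. C4-C7 rises to a double bond. C7-C8, C9-C4 and C2-O1 each drop to a single bond.

Where does the change sit relative to all this? C7 takes neither of the new bonds. It stands next to C8, which gains the bond to O1, and two bonds away from C9, by way of C4. Three things have to be known before anything can be said about this swap. Does it touch the barrier, and by how much? Does it reach C8-O1, the forming bond beside it, or C9-C2 on the other side of the diene? Does it alter where the step ends?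

Unless something else is named, barriers are counted from the separated molecules and given in electronic energy, in the gas phase, at ωB97M-V/def2-TZVP//B3LYP-D3(BJ)/def2-SVP. Now the barrier: from the methyl member to the chloro member the barrier in electronic energy above the separated molecules at ωB97M-V/def2-TZVP//B3LYP-D3(BJ)/def2-SVP in the gas phase goes up by 1.1 kcal/mol, from 17.0 kcal/mol to 18.1 kcal/mol.

That pair of numbers leaves the transition states themselves unexamined, and those are what a sceptic has to look at next. Bond orders are Wiberg bond orders in the IAO basis and charges are IAO charges, at B3LYP-D3(BJ)/def2-SVP. Each of the two transition states is endo, with the reacting atoms in a ring of six atoms. Where on the path does each one stand? The transition state is central in both members.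

C8-O1 forms beside the changed carbon, so it is the bond to test. Is it further along than C9-C2 with the methyl group on C7? At the transition state of the methyl member, C9-C2 is further along than C8-O1. Does the chloro group reverse that ordering? At the transition state of the chloro member, C8-O1 is less advanced than C9-C2.

Do the members part in how much of each bond's change has been made, or in the charge on the four atoms that take new bonds? The two members are about the same in the share of its change in bond order that C9-C2 has made, the share of its change in bond order that C8-O1 has made, the charge on C9, the charge on C8, the charge on C2 and the charge on O1, all at the transition state.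

Where does the step end for each? The reaction energy in electronic energy between the separate, relaxed molecules of the two sides at ωB97M-V/def2-TZVP//B3LYP-D3(BJ)/def2-SVP in the gas phase for the methyl member, -15.2 kcal/mol, and that for the chloro member, -14.7 kcal/mol, are about the same.

A last check asks how far the barriers hang on the method, and the geometry calculation supplies a second pair. The methyl member has a barrier of 13.1 kcal/mol in electronic energy above the separated molecules at B3LYP-D3(BJ)/def2-SVP in the gas phase for the methyl member. The chloro member has a barrier of 14.1 kcal/mol in electronic energy above the separated molecules at B3LYP-D3(BJ)/def2-SVP in the gas phase for the chloro member.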